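Start with the groups on the reacting atoms, read straight off the drawing: `C[N-:4][N+:1]#[C:8]c1ccc(F)cc1.C1[CH:2]=[CH:9]1>>C[N:4]1[N:1]=[C:8](c2ccc(F)cc2)[C@H:2]2C[C@@H:9]12`. As drawn, from left to right, this step is a 1,3-dipolar cycloaddition of a nitrile imine to an alkene.

The nitrile imine `C[N-:4][N+:1]#[C:8]c1ccc(F)cc1` offers three reacting atoms in a row: N4, N1, C8. N4 carries a methyl group and the formal negative charge. N1, in the middle, carries the formal positive charge and no group of its own; it has a single bond to N4 and a triple bond to C8. C8 carries a phenyl ring with a fluorine para to the point of attachment. Note to self: the phenyl ring is on carbon, the methyl on nitrogen, so the two ends of the chain are different.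

The alkene `[CH:9]1=[CH:2]C1` is cyclopropene, a three-membered ring of C2, C9 and one methylene carbon. C2 and C9 share the double bond and each bears one hydrogen. Neither has a substituent beyond that hydrogen and the ring, so the two alkene carbons carry identical groups as drawn.

Two bonds form: C8-C2 is a new bond at the aryl-bearing end of the chain, and N4-C9 is a new bond at the methyl-bearing end. C8-N1 drops to a double bond. C2-C9 drops to a single bond. N4-N1 is drawn single on both sides of the arrow.

What is new in the product `C[N:4]1[N:1]=[C:8](c2ccc(F)cc2)[C@H:2]2C[C@H:9]21` is a five-membered ring of N4, N1, C8, C2 and C9, fused to the intact three-membered ring along C2-C9. It is drawn neutral, with no formal charges left, and C2 and C9 are now stereocentres.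

Electronic energies in the gas phase, barriers from the complex of the two partners; both levels on geometries from B3LYP-D3(BJ)/def2-SVP. The barriers here count from the complex to which the two molecules first bind: at B3LYP-D3(BJ)/def2-SVP it lies 4.3 kcal/mol below them, and from them the barrier would read -1.2 kcal/mol, a negative number. One caution: in a basis of this size each partner borrows the other's basis functions once the two are close, which lowers the complex and the transition state by a few kcal/mol against the separated molecules (basis-set superposition). +2.0 kcal/mol: by so much this step's barrier moves from B3LYP-D3(BJ)/def2-SVP, 3.1 kcal/mol, to ωB97M-V/def2-TZVP, 5.1 kcal/mol. That move has a median of +1.8 kcal/mol in its class (285 steps computed alike) and runs from +0.5 kcal/mol to +3.1 kcal/mol in eight of ten: this step lies inside that span. A next step of this class computed alike: its barrier at B3LYP-D3(BJ)/def2-SVP plus the class's median, give or take 1.3 kcal/mol, is what to expect at ωB97M-V/def2-TZVP: it held in eight of ten or more of these steps. For this step the sum is 4.9 kcal/mol and the barrier at ωB97M-V/def2-TZVP 5.1 kcal/mol: 0.2 kcal/mol apart, within the allowance; taken as it is, the barrier at B3LYP-D3(BJ)/def2-SVP misses that at ωB97M-V/def2-TZVP by 2.0 kcal/mol; this step is itself among the 285 steps counted.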